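`[Rh+2:4]<-1<-2<-3<-4([O:3]C(C)=[O:2])(<-[cH]5[cH]4[cH]1[cH]2[cH-]35)<-[n:6]1c(-c2[cH:1]cccc2O)cc([nH]c1=S)-c1ccc(cc1)Br>>[Rh+2:4]<-1<-2<-3<-45(<-[cH]6[cH-]1[cH]4[cH]3[cH]62)(<-[n:6]1c(cc([nH]c1=S)-c1ccc(cc1)Br)-c1c(O)ccc[c:1]51)<-[O:3]=C(C)[OH:2]`

Start at the bromine, on a benzene ring. Across from it, that ring holds a six-membered ring with two nitrogens. One nitrogen carries a hydrogen, the other is N6, and the carbon between them carries a thione sulfur. On the carbon next to N6 sits a phenol ring. Its hydroxy group lies on one side of the link between the rings, and on the other side stands C1 with H1. From N6 you step onto Rh4, and the walk ends at the metal.

The drawing shows a metalation of an aromatic carbon by rhodium, with the proton passed to a bound carboxylate.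

What else sits on the metal? At the start Rh4 holds cyclopentadienyl and acetate. The five-membered ring holds Rh4 side-on, and the acetate reaches it through O3, with O2 and a methyl group on the acetate carbon.

Both geometries and energies were taken from OrbMol v2, which is a neural network potential.

Which atoms move? As drawn, Rh4-C1 and H1-O2 form, and C1-H1 breaks. In the final drawing, Rh4, N6, C1 and the two carbons between them form a five-membered ring, and O3 stays on the metal with the former H1 on O2.

What does the first drawing leave open? Though it is not drawn, at the start C1 is in contact with Rh4. What charge does the whole carry? The complex is a cation with one charge, taken without a counterion. Where does the count begin? The start is the form with one arm of the carboxylate free, and the cost of getting there from the chelate is left out.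

Now follow the shape, beginning with the new bond to the metal. At the top of the barrier Rh4-C1 measures 2.22 Å; it is 2.59 Å in the starting form and 2.01 Å in the final form. How far has the hydrogen travelled? In the starting form C1-H1 is 1.08 Å, at the top of the barrier 1.27 Å, and H1-O2 is 1.41 Å at the top of the barrier and 0.98 Å in the final form. In what line does it pass? The angle C1-H1-O2 is 161° at the top of the barrier.

What do the atoms already on the metal do? In the starting form Rh4-N6 is 2.07 Å, at the top of the barrier 2.09 Å, in the final form 2.08 Å, and at the top of the barrier Rh4-O3 measures 2.06 Å; it is 2.03 Å in the starting form and 2.14 Å in the final form. How do they stand around C1? The angle O3-Rh4-C1 measures 102° at the top of the barrier, and the angle N6-Rh4-C1 runs from 77° at the top of the barrier to 78° in the final form.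

Now turn to the energies.

OrbMol v2 imitates ωB97M-V/def2-TZVPD; a small network trained at that level on similar steps corrected the electronic energies.

Zero-point energy is left out of the electronic energies, and a hydrogen moves in this step.

Counting starts at the starting form, with gas-phase electronic energy.

Going up, you meet an activation barrier of 5.3 kcal/mol.

The barrier rests on a single initial conformer.

The step also carries a return barrier of 22.5 kcal/mol. The second minimum sits 17.2 kcal/mol below the first.

The earlier and later steps of the cycle were not computed.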